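A: The step as drawn is `O=[S@:4]1[CH2:1][C:8](c2c(F)c(F)c(F)c(F)c2F)=[CH:3][CH2:7][O:6]1>>O=[S:4]=[O:6].Fc1c(F)c(F)c([C:8](=[CH2:1])[CH:3]=[CH2:7])c(F)c1F`. The ring of the reactant runs S4, C1, C8, C3, C7, O6, six atoms as drawn. S4 carries a second oxygen outside the ring, and O6 links it to C7. C1 and C7 are both methylene carbons. The pentafluorophenyl group sits on C8, next to C1, and C3 carries one hydrogen.

B: Which bonds have to change?

A: C1-S4 breaks and C7-O6 breaks. C8-C3 drops to a single bond. C1-C8 rises to a double bond, C3-C7 rises to a double bond, and O6-S4 rises to a double bond.

A: As drawn, from left to right, this step is a retro-hetero-Diels-Alder loss of sulfur dioxide from a sultine to a diene.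

B: Where was the geometry found?

A: The saddle point and the minima on both sides were optimised at B3LYP-D3(BJ)/def2-SVP, and every other level is a single point on those structures. At the saddle point the reacting atoms form a ring of six atoms, endo.

B: Then the open questions concern the energies. What does PBE0-D3(BJ)/def2-SVP do to the barrier, and what does ωB97X-D/def2-SVP do to it?

A: For the energies, what follows is electronic energy at B3LYP-D3(BJ)/def2-SVP in the gas phase wherever nothing else is named, with each barrier counted from the reactant at its lowest located minimum. Take the levels one functional after another. Going from B3LYP-D3(BJ)/def2-SVP to PBE0-D3(BJ)/def2-SVP//B3LYP-D3(BJ)/def2-SVP, in electronic energy in the gas phase, raises the barrier, counted from the reactant at its lowest located minimum, by 5.8 kcal/mol.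

B: And the remaining level?

A: Going from B3LYP-D3(BJ)/def2-SVP to ωB97X-D/def2-SVP//B3LYP-D3(BJ)/def2-SVP, in electronic energy in the gas phase, raises the barrier, counted from the reactant at its lowest located minimum, by 8.7 kcal/mol.

B: How high is the barrier at each of the three levels?

A: Keeping the structures of the saddle point and of the minima on both sides as B3LYP-D3(BJ)/def2-SVP gave them, the barrier in electronic energy above the reactant at its lowest located minimum in the gas phase is 21.1 kcal/mol at B3LYP-D3(BJ)/def2-SVP, 26.9 kcal/mol at PBE0-D3(BJ)/def2-SVP and 29.8 kcal/mol at ωB97X-D/def2-SVP.

B: What lies between the reactant and the two products, sulfur dioxide and the diene?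

A: The step has a 16.1 kcal/mol reaction energy in electronic energy between the separate, relaxed molecules of the two sides at B3LYP-D3(BJ)/def2-SVP in the gas phase. Next comes a 23.6 kcal/mol reaction energy in electronic energy between the separate, relaxed molecules of the two sides at PBE0-D3(BJ)/def2-SVP//B3LYP-D3(BJ)/def2-SVP in the gas phase. The third entry is a 17.4 kcal/mol reaction energy in electronic energy between the separate, relaxed molecules of the two sides at ωB97X-D/def2-SVP//B3LYP-D3(BJ)/def2-SVP in the gas phase. Outside that comparison, ωB97M-V/def2-TZVP, which benchmarks usually find more accurate, gives this step a barrier of 25.7 kcal/mol and a reaction energy of +9.3 kcal/mol on the same geometries.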